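Study notes on one step. What the forecaster had: the structures, the list of changing bonds, the level and the medium. What it lacked: every number of the calculation, meaning no energy, no length and no bond order.

The step as drawn: `C[C:9]1=[C:3](c2ncco2)[N:6](C)[C:5](=[O:2])[C:1]1=O>>C[C:9](/[C:3](c1ncco1)=[N:6]/C)=[C:1]=O.[C-:5]#[O+:2]`

As drawn, from left to right, this step is a loss of carbon monoxide from a pyrrole-2,3-dione to an imidoylketene.

Reading the drawing atom by atom. The dione ring of the reactant has five atoms. Going round it, C1 carries a carbonyl oxygen, C9 carries a methyl group, C3 carries the oxazole ring, N6 carries the other methyl group, and C5 carries O2. C5 is bonded to both N6 and C1, and C1 and C5 are the two neighbouring carbonyl carbons. C9 and C3 share the double bond of the ring. On the right of the arrow, C5 and O2 have left as free carbon monoxide, with C5-O2 rising to a triple bond. The N6-C5 and C5-C1 bonds break, and no new bond forms as drawn. C1 keeps its oxygen and becomes the ketene carbon, with C1-C9 rising to a double bond. C9-C3 drops to a single bond. N6-C3 rises to a double bond, which gives the imine. The oxazole ring and both methyl groups stand outside the list of changes.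

Now the forecast. The forecaster reasoned that the two bonds would break at different paces. The forecaster judged C5-C1 the weakest bond in the ring because it joined two carbonyl carbons. The forecaster expected that bond to be largely severed at the saddle point. N6-C5 was thought to be the stronger bond, reinforced by donation from the nitrogen lone pair into the carbonyl. The forecaster reasoned that N6-C5 could be released only when that lone pair turned into the imine bond to C3. N6-C5 should therefore be only moderately stretched at the saddle point. The forecaster argued that the step traded a closed conjugated dione for a ketene, an imine and free carbon monoxide. That exchange should cost energy. The saddle point should then look like the products, with long partial bonds. The forecaster inferred its barrier from two sigma bonds breaking at unequal pace in one step.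

Now the calculation, one item at a time. The saddle point has a single imaginary frequency of 219i cm-1, and along the path the bonds change in one stage.

Energies next. Energies are given in electronic energy at ωB97M-V/def2-TZVP//B3LYP-D3(BJ)/def2-SVP in the gas phase, unless something else is named, and a barrier is counted from the reactant at its lowest located minimum. The overall balance of the drawn step is a 33.0 kcal/mol reaction energy in electronic energy between the separate, relaxed molecules of the two sides at ωB97M-V/def2-TZVP//B3LYP-D3(BJ)/def2-SVP in the gas phase. The climb itself is a barrier in electronic energy above the reactant at its lowest located minimum at ωB97M-V/def2-TZVP//B3LYP-D3(BJ)/def2-SVP in the gas phase that comes to 49.1 kcal/mol. The blind forecast of 40.0 kcal/mol for the barrier in electronic energy above the reactant at its lowest located minimum at ωB97M-V/def2-TZVP//B3LYP-D3(BJ)/def2-SVP in the gas phase lies 9.1 kcal/mol under the calculated value.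

Now the two bonds that break, each from its starting length to its length at the saddle point. The path has N6-C5 measuring 1.39 Å at the reactant end of the path, then N6-C5 measuring 2.12 Å at the transition state. The forecast of 1.75 Å for N6-C5 is 0.37 Å shorter than the calculated value. For the other breaking bond the path has C5-C1 measuring 1.56 Å at the reactant end of the path, then C5-C1 measuring 2.28 Å at the transition state. The forecast of 2.15 Å for C5-C1 is 0.13 Å shorter than the calculated value and counts as a hit.

Then the motion across the saddle point. Of the stretching of the two breaking bonds in the imaginary mode, C5-C1 makes up 62%.

One convention before the bonding: the bond orders are of Wiberg's kind, in the IAO basis and the charges are IAO charges, at B3LYP-D3(BJ)/def2-SVP. The bond order of N6-C5 at the transition state, 0.29, is larger than that of C5-C1, 0.23. The imine bond and the carbon monoxide bond carry an N6-C3 bond order of 1.66 at the transition state and a C5-O2 bond order of 2.34. The ketene end has a C1-C9 bond order of 1.49, with a C9-C3 bond order of 1.13 beside it.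

Charges now, each atom at both ends of the comparison. The leaving carbon has 0.37 e on C5 at the reactant end of the path, then 0.18 e on C5 at the transition state. The ketene carbon has 0.30 e on C1 at the reactant end of the path, then 0.43 e on C1 at the transition state. The ring nitrogen has -0.16 e on N6 at the reactant end of the path, then -0.22 e on N6 at the transition state.

Last, how far the two breaking bonds have travelled in bond order. N6-C5 stands at 76% of its change in bond order, and C5-C1 stands at 74% of its change in bond order. The two bonds are thus closer in pace than the forecaster expected. The two breaking bonds have made 75% of their change in bond order on average. On the look of the saddle point, the blind forecast that the transition state would be late holds: the saddle point is late.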